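`FC(F)(F)Oc1co[c:1]([N:4]=[N+:5]=[N-:8])[n:9]1>>FC(F)(F)Oc1co[c:1]2[n:4][n:5][n:8][n:9]12`

`c1c[n:9][c:1]([N:4]=[N+:5]=[N-:8])o1>>c1c[n:9]2[n:8][n:5][n:4][c:1]2o1`

The two reactions shown share their class: either one, taken from left to right as drawn, is an azide-tetrazole ring closure.

The single change between the two structures is one substituent on the oxazole ring: the trifluoromethoxy member carries a trifluoromethoxy group on a ring carbon where the hydrogen member carries a hydrogen atom. On the left-hand side of each reaction stands an oxazole with an azide chain on C1, the ring carbon between the ring oxygen and N9. The chain runs N4, N5, N8, with a formal positive charge on N5 and a formal negative charge on N8. On the right-hand side stands a bicyclic molecule: two five-membered rings that share one bond. The shared bond is C1-N9. The new ring consists of C1, N4, N5, N8 and N9, and it is closed by N9-N8, the bond that the right-hand side has and the left-hand side has not. C1-N4 rises to a double bond, and C1-N9 and N4-N5 each drop to a single bond. No bond is gone outright, and the right-hand side has no formal charges. The changed group stands on the ring carbon bonded to N9, on both sides of each reaction: next to an atom whose bonds change.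

Right-hand side less left-hand side, taken between the reactant and the product, each at its lowest located minimum: that is either member's reaction energy; two reaction energies within 1.0 kcal/mol of each other are too close to call; otherwise the more negative one is named as the lower; the four numbers rest on the structures optimised at B3LYP-D3(BJ)/def2-SVP; the four reaction energies are electronic energies, computed for the gas phase.

The reaction energies at B3LYP-D3(BJ)/def2-SVP are 21.7 kcal/mol (the trifluoromethoxy member) and 15.4 kcal/mol (the hydrogen member): the hydrogen member is lower in reaction energy by 6.3 kcal/mol.

At B3LYP-D3(BJ)/def2-TZVP the reaction energy of the trifluoromethoxy member is 21.1 kcal/mol and that of the hydrogen member 15.1 kcal/mol; the hydrogen member's reaction energy is the lower of the two, by 6.0 kcal/mol.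

Subtracting the trifluoromethoxy member's reaction energy from the hydrogen member's gives the energy of a formal exchange: the hydrogen member's reaction forwards, the trifluoromethoxy member's backwards.

As the level changes, the trifluoromethoxy member's reaction energy shifts by -0.6 kcal/mol, the hydrogen member's by -0.3 kcal/mol; that takes the difference from -6.3 kcal/mol to -6.0 kcal/mol: a change of 0.3 kcal/mol.

For this class the count runs over 447 pairs, which draw on 391 reactions: the median shift of a reaction energy is 0.1 kcal/mol in size, the median change of a difference 0.1 kcal/mol; eight in ten differences change by 0.3 kcal/mol or less; 162 pairs can be ranked at B3LYP-D3(BJ)/def2-SVP, and at B3LYP-D3(BJ)/def2-TZVP the ranking is unchanged in 153, reversed in none and lost, as too close, in 9; this pair is one of the pairs counted for the class.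

For a pair of the class that was not counted, estimate the difference at B3LYP-D3(BJ)/def2-TZVP by the one at B3LYP-D3(BJ)/def2-SVP; eight times out of ten the two lie within 0.3 kcal/mol; the lower member stays the lower in 153 of 162 pairs that can be ranked; in this class one reaction energy alone shifts no more than a difference changes: 0.1 kcal/mol against 0.1 kcal/mol in the median; whether either level is right in itself, these counts do not say.

This pair: a change of 0.3 kcal/mol in the difference, within the 0.3 kcal/mol that covers eight pairs in ten; the hydrogen member stays the lower member, at B3LYP-D3(BJ)/def2-SVP and at B3LYP-D3(BJ)/def2-TZVP.

How often such an estimate holds was counted on some computed cases of the class; for further cases it may hold less often.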